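Look at what sits on the reacting atoms in `C[N@@H+:1](C1CC1)[BH3-:3]`. N1 carries a methyl group, a cyclopropyl ring, the hydrogen H1 and the boron B3, and B3 carries three hydrogens, one of them H3. N1 bears a formal plus charge and B3 a formal minus charge. The partner is `O=[C:5]=[O:9]`, where C5 sits between two oxygens, one of them O9. What comes out? As drawn, you get `C[N:1](C1CC1)[BH2:3]` and `O=[CH:5][OH:9]`. As drawn, from left to right, this step is a transfer of two hydrogens from an amine borane to carbon dioxide. Now count the bonds: H1-O9 and H3-C5 form, H1-N1 and B3-H3 break, and C5-O9 drops to a single bond. So H1 ends on O9, H3 ends on C5, and both formal charges are gone.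

The saddle point and the minima on both sides were optimised at B3LYP-D3(BJ)/def2-SVP, and every other level here is a single point on those geometries. So what can you ask? How high is the barrier at each level, and how far apart do the levels stand? What follows is electronic energy at B3LYP-D3(BJ)/def2-SVP in the gas phase, with each barrier counted from the separated molecules, wherever nothing else is named. For this step the calculation has a barrier that comes to 14.8 kcal/mol in electronic energy above the separated molecules at B3LYP-D3(BJ)/def2-SVP in the gas phase.

Now take the other levels, beginning with the pair that shares a basis set. One of them gives a barrier that comes to 21.6 kcal/mol in electronic energy above the separated molecules at B3LYP/6-31G(d)//B3LYP-D3(BJ)/def2-SVP in the gas phase. Its partner gives a barrier that comes to 20.1 kcal/mol in electronic energy above the separated molecules at M06-2X/6-31G(d)//B3LYP-D3(BJ)/def2-SVP in the gas phase. Next come the two levels built on one functional, each with its own basis set. Here you meet a barrier that comes to 21.1 kcal/mol in electronic energy above the separated molecules at ωB97X-D/6-311+G(d,p)//B3LYP-D3(BJ)/def2-SVP in the gas phase. Beside it stands a barrier that comes to 22.4 kcal/mol in electronic energy above the separated molecules at ωB97X-D/def2-TZVP//B3LYP-D3(BJ)/def2-SVP in the gas phase. That leaves one level, with a barrier that comes to 22.1 kcal/mol in electronic energy above the separated molecules at ωB97M-V/def2-TZVP//B3LYP-D3(BJ)/def2-SVP in the gas phase.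

And the two ends of the step? The geometry's own level gives a -0.2 kcal/mol reaction energy in electronic energy between the separate, relaxed molecules of the two sides at B3LYP-D3(BJ)/def2-SVP in the gas phase. In the same order as before, you read a -1.0 kcal/mol reaction energy in electronic energy between the separate, relaxed molecules of the two sides at B3LYP/6-31G(d)//B3LYP-D3(BJ)/def2-SVP in the gas phase. Then comes a -0.1 kcal/mol reaction energy in electronic energy between the separate, relaxed molecules of the two sides at M06-2X/6-31G(d)//B3LYP-D3(BJ)/def2-SVP in the gas phase. Next stands a 0.8 kcal/mol reaction energy in electronic energy between the separate, relaxed molecules of the two sides at ωB97X-D/6-311+G(d,p)//B3LYP-D3(BJ)/def2-SVP in the gas phase. After that you have a 1.7 kcal/mol reaction energy in electronic energy between the separate, relaxed molecules of the two sides at ωB97X-D/def2-TZVP//B3LYP-D3(BJ)/def2-SVP in the gas phase. The remaining level gives a 0.3 kcal/mol reaction energy in electronic energy between the separate, relaxed molecules of the two sides at ωB97M-V/def2-TZVP//B3LYP-D3(BJ)/def2-SVP in the gas phase.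

How far does each barrier stand from the one at the geometry's own level? Take the pair with the shared basis set again: going from B3LYP-D3(BJ)/def2-SVP to B3LYP/6-31G(d)//B3LYP-D3(BJ)/def2-SVP, in electronic energy in the gas phase, raises the barrier, counted from the separated molecules, by 6.8 kcal/mol. For its partner, going from B3LYP-D3(BJ)/def2-SVP to M06-2X/6-31G(d)//B3LYP-D3(BJ)/def2-SVP, in electronic energy in the gas phase, raises the barrier, counted from the separated molecules, by 5.3 kcal/mol. On to the two levels built on one functional: going from B3LYP-D3(BJ)/def2-SVP to ωB97X-D/6-311+G(d,p)//B3LYP-D3(BJ)/def2-SVP, in electronic energy in the gas phase, raises the barrier, counted from the separated molecules, by 6.3 kcal/mol. With the other basis set, going from B3LYP-D3(BJ)/def2-SVP to ωB97X-D/def2-TZVP//B3LYP-D3(BJ)/def2-SVP, in electronic energy in the gas phase, raises the barrier, counted from the separated molecules, by 7.6 kcal/mol. Finally, going from B3LYP-D3(BJ)/def2-SVP to ωB97M-V/def2-TZVP//B3LYP-D3(BJ)/def2-SVP, in electronic energy in the gas phase, raises the barrier, counted from the separated molecules, by 7.3 kcal/mol.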